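`c1coc([C:3](/[CH:5]=[CH:1]\[CH:7]=[CH2:2])=[CH2:8])n1>>c1coc([C:3]2=[CH:5][CH:1]=[CH:7][CH2:2][CH2:8]2)n1`

`OC[C:3](/[CH:5]=[CH:1]\[CH:7]=[CH2:2])=[CH2:8]>>OC[C:3]1=[CH:5][CH:1]=[CH:7][CH2:2][CH2:8]1`

The pair shown is made of two reactions of a single class: from left to right as drawn, a 6 pi electrocyclic ring closure each time.

One thing separates the two drawings: the group on C3, which is oxazol-2-yl in the oxazol-2-yl member and hydroxymethyl in the hydroxymethyl member. The bond changes are the same in both reactions. On the left-hand side stands an open chain of six carbons, running C8, C3, C5, C1, C7, C2, with double bonds at its two ends and in its middle. C8 and C2 are the methylene ends of that chain. On the right-hand side stands a six-membered ring. The new bond is C2-C8, which joins the two chain ends. No bond between two atoms is lost outright. C3-C8, C1-C5 and C2-C7 each drop to a single bond, and C5-C3 and C7-C1 each rise to a double bond. The changed group sits directly on C3, an atom whose bonds change, on both sides of each reaction. In the oxazol-2-yl member it is attached through the ring carbon between the ring nitrogen and the ring oxygen. In the hydroxymethyl member it is attached through its methylene carbon, which carries the hydroxyl group.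

What is compared throughout is the electronic reaction energy in the gas phase; lower means further towards the negative; at 1.0 kcal/mol or less apart, two reaction energies are too close to call; right-hand side less left-hand side, taken between the reactant and the product, each at its lowest located minimum: that is either member's reaction energy; the same structures, those optimised at B3LYP-D3(BJ)/def2-SVP, are used at both levels.

Taken at B3LYP/def2-SVP, the reaction energy is -22.8 kcal/mol in the oxazol-2-yl member's case and -19.3 kcal/mol in the hydroxymethyl member's; the oxazol-2-yl member's reaction energy is the lower of the two, by 3.5 kcal/mol.

The oxazol-2-yl member's reaction energy at B3LYP-D3(BJ)/def2-SVP amounts to -23.9 kcal/mol, the hydroxymethyl member's to -20.1 kcal/mol, so that the oxazol-2-yl member lies 3.8 kcal/mol lower.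

The hydroxymethyl member's reaction energy less the oxazol-2-yl member's equals the energy of an exchange on paper, in which the hydroxymethyl member's reaction runs forwards and the oxazol-2-yl member's backwards.

The step from B3LYP/def2-SVP to B3LYP-D3(BJ)/def2-SVP changes the reaction energy of the oxazol-2-yl member by -1.1 kcal/mol and that of the hydroxymethyl member by -0.8 kcal/mol; that takes the difference from +3.5 kcal/mol to +3.8 kcal/mol: a change of 0.3 kcal/mol.

In this class, where 108 pairs of 88 reactions are counted, one reaction energy shifts by 1.0 kcal/mol and a pair's difference by 0.4 kcal/mol (median sizes); in eight pairs out of ten the difference changes by 1.0 kcal/mol at most; a lower member is named at B3LYP/def2-SVP in 78 pairs; at B3LYP-D3(BJ)/def2-SVP that member stays lower in 75, gives way in none, and the call is too close in 3; this pair was itself counted.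

For one more pair from the class, the difference at B3LYP/def2-SVP serves as the estimate at B3LYP-D3(BJ)/def2-SVP, to within 1.0 kcal/mol eight times out of ten; of the 78 ranked pairs the ranking survives in 75; for a single reaction energy the median shift is 1.0 kcal/mol, two times the difference's 0.4 kcal/mol or more; the accuracy of either level is not what these counts test.

For this pair the rule is off by 0.3 kcal/mol, a miss within the 1.0 kcal/mol that covers eight pairs in ten; at B3LYP/def2-SVP as at B3LYP-D3(BJ)/def2-SVP, the lower reaction energy belongs to the oxazol-2-yl member.

How often such an estimate holds was counted on some computed cases of the class; for further cases it may hold less often.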